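How high is the barrier for opening this fluorinated four-membered ring, and what does its transition state look like?

Let us begin with what the forecaster had in front of it, because that tells you how to read everything that comes later. The forecaster could see the structures, the bonds that change, the level and the medium. It could see no energy, no length and no bond order from the calculation. So you and the forecaster start from the same drawing, and here it is: `CC[C:5]1=[CH:9][C:3](=O)[C@H:4]1F>>CC/[C:5]([CH:9]=[C:3]=O)=[CH:4]\F`.

As drawn, from left to right, this step is an electrocyclic ring opening of a cyclobutenone to a vinylketene.

Take a moment to walk round the ring on the left. C3 carries the carbonyl oxygen, C4 carries the fluorine, C5 carries the ethyl group, and C9 links C5 to C3. That makes four ring atoms. On the right the ring is gone. C5 still carries the ethyl group and is now doubly bonded to C4, which keeps its fluorine. C9 joins C5 to C3, and C3 keeps its oxygen. Comparing the two drawings, you can list the changes for yourself: C3-C4 breaks, C5-C4 rises to a double bond, C3-C9 rises to a double bond, and C9-C5 drops to a single bond.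

Now follow the forecaster's thinking. The forecaster reasoned that the fluorine had swung outward during the opening. The forecaster mistakenly argued that an outward fluorine would keep its lone pairs away from the developing antibonding orbital, when in fact they donate into that orbital and avoid the filled bonding orbital of the breaking bond. The forecaster judged that the carbonyl at C3 would also help to loosen the bond. The barrier should then sit clearly under that of a ring without the carbonyl, and the forecaster committed itself to one figure for it. For the geometry, the forecaster expected C3-C4 to be stretched well past a normal single bond at the transition state. The two carbons should still interact there. The forecaster assumed that reactant and product would be close in energy. The forecaster pictured a transition state near the middle of the path.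

Let us now open the calculation, and take the questions one at a time. Begin with the bond that breaks: the calculation has C3-C4 measuring 1.57 Å at the reactant end of the path, and then C3-C4 measuring 2.09 Å at the transition state. The forecast of 2.10 Å for C3-C4 was 0.01 Å too long, which counts as a hit.

A length tells you about one bond only, and four bonds are involved, so we need a common measure for all of them. Here it is: bond orders are Wiberg bond orders in the IAO basis and charges are IAO charges, at B3LYP-D3(BJ)/def2-SVP. The transition state has a bond order of 0.41 for C3-C4 at the transition state and a bond order of 1.35 for C3-C9. Beside these stand a bond order of 1.31 for C5-C4 and a bond order of 1.37 for C9-C5. C3-C4 stands at 57% of its change in bond order. As to where the transition state sits on the path, the blind forecast that the transition state would be central holds: the transition state is central. The overall shape of the route is simple to state: the path runs in one stage.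

Next, look at the two ends of the breaking bond. The carbonyl carbon carries 0.35 e on C3 at the reactant end of the path and 0.37 e on C3 at the transition state. The fluorine-bearing carbon carries 0.12 e on C4 at the reactant end of the path and 0.05 e on C4 at the transition state.

That leaves the energies, which is where your question began. One convention first: energies are given in electronic energy with zero-point energy at ωB97M-V/def2-TZVP//B3LYP-D3(BJ)/def2-SVP in the gas phase, unless something else is named, and a barrier is counted from the minimum at the reactant end of the path. Comparing the two ends of the path, the calculation has a reaction energy of -0.3 kcal/mol in electronic energy with zero-point energy between the minima at the two ends of the path at ωB97M-V/def2-TZVP//B3LYP-D3(BJ)/def2-SVP in the gas phase.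

What about the surroundings of the molecule? Going from the gas phase to the SMD (solvation model based on density) continuum model of toluene at B3LYP-D3(BJ)/def2-SVP, in electronic energy, raises the barrier, counted from the reactant at its lowest located minimum, by 1.8 kcal/mol. For a second medium, going from the gas phase to the SMD (solvation model based on density) continuum model of acetonitrile at B3LYP-D3(BJ)/def2-SVP, in electronic energy, raises the barrier, counted from the reactant at its lowest located minimum, by 2.6 kcal/mol.

Finally we come to the height of the barrier itself, across five methods. Keeping the structures of the saddle point and of the minima on both sides as B3LYP-D3(BJ)/def2-SVP gave them, the barrier in electronic energy with zero-point energy above the minimum at the reactant end of the path in the gas phase is 20.8 kcal/mol at B3LYP-D3(BJ)/def2-SVP, 21.9 kcal/mol at B3LYP/6-31G(d), 20.1 kcal/mol at B3LYP-D3(BJ)/def2-TZVP, 23.4 kcal/mol at PBE0-D3(BJ)/def2-SVP and 24.3 kcal/mol at ωB97M-V/def2-TZVP. The blind forecast of 23.0 kcal/mol for the barrier in electronic energy with zero-point energy above the minimum at the reactant end of the path at ωB97M-V/def2-TZVP//B3LYP-D3(BJ)/def2-SVP in the gas phase was 1.3 kcal/mol too low, which counts as a hit.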